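In `CCCc1ccccc1-[c:4]1[n:6][n:1][n:9](C)[n:2]1>>CCCc1ccccc1[C:4]#[N+:2][N-:9]C.[N:6]#[N:1]`, two bonds have to break, C4-N6 and N9-N1, while C4-N2 and N1-N6, both present in the reactant, have to become triple bonds. As drawn, from left to right, this step is a loss of dinitrogen from a 2-substituted tetrazole to a nitrile imine. The reactant holds a five-membered ring of one carbon and four nitrogens. Read round from the carbon, the ring runs C4, N6, N1, N9, N2 and closes back on C4. C4 carries an aryl group: a benzene ring with an unbranched propyl chain on the position next to the bond to C4. N9 carries a methyl group and is the one ring nitrogen with a substituent; N6, N1 and N2 bear none. Breaking C4-N6 and N9-N1 cuts the ring in two places and divides its atoms into two sets. N6 and N1, bonded to each other, leave as the dinitrogen molecule. C4, N2 and N9 make up the open chain of the organic product, with the aryl group at one end and the methyl group at the other. In that chain N2 bears a formal positive charge and N9 a formal negative charge. One neutral molecule on the left of the arrow gives two neutral molecules on the right. The level is B3LYP-D3(BJ)/def2-SVP throughout, and the kind of energy is electronic; every structure stays as optimised in the gas phase; a solvent model changes the energy alone; each barrier stands above the reactant at its lowest located minimum. For this step the calculation gives a barrier of 45.3 kcal/mol in a conductor-like polarizable continuum model of acetonitrile and of 46.4 kcal/mol in the SMD (solvation model based on density) continuum model of acetonitrile, and the shift is +1.1 kcal/mol. Looking at all 274 counted steps of this class, this change of model moves the barrier by +1.1 kcal/mol in the median; +0.7 kcal/mol to +1.3 kcal/mol covers eight of ten steps; this step, itself counted, lies within that span. For a further step that belongs to this class, the class's rule gives that step's barrier in the SMD model of acetonitrile as the one in the conductor-like model of acetonitrile plus 1.1 kcal/mol; the margin on that is 0.4 kcal/mol, the span's greatest distance from the median; the margin speaks of the shift alone and leaves open whether either model is right. Put to this step, the rule gives 45.3 kcal/mol plus 1.1 kcal/mol, or 46.4 kcal/mol: to the tenth the barrier computed in the SMD model of acetonitrile; with nothing added the gap would be 1.1 kcal/mol.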